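In the reaction `[CH:6]#[N+:7][NH-:3].COC[C:5](c1ccccc1)=[O:4]>>COC[C@@:5]1(c2ccccc2)[NH:3][N:7]=[CH:6][O:4]1`, the carbonyl carbon C5 carries a phenyl ring and a methoxymethyl group, and O4 is its doubly bonded oxygen. In the other partner, the terminal carbon C6 holds one hydrogen and a triple bond to the positively charged N7, and N7 is joined to N3, which holds one hydrogen and the negative charge. As drawn, from left to right, this step is a 1,3-dipolar cycloaddition of a nitrile imine to a carbonyl group. Two bonds form, C6-O4 and N3-C5, each joining an end of the chain C6, N7, N3 to an atom of the carbonyl group. The bond O4-C5 drops to a single bond, C6-N7 drops from a triple to a double bond, and in the product C5 holds O4, N3, the phenyl ring and the methoxymethyl group.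

The saddle point and the minima on both sides were optimised at B3LYP-D3(BJ)/def2-SVP in the gas phase, and at that saddle point the reacting atoms form a ring of five atoms. Every other level in this discussion is a single point on those geometries. How high is the barrier to this step, how much energy does the step set free, and how far do these two numbers differ from one level to another?

The setting, unless another is named: electronic energy, B3LYP-D3(BJ)/def2-SVP, the gas phase, with a barrier measured from the separated molecules. For the geometry's own level, the calculation finds a barrier of 5.0 kcal/mol at B3LYP-D3(BJ)/def2-SVP in the gas phase, in electronic energy, above the separated molecules. Across the whole step it yields a -46.7 kcal/mol reaction energy at B3LYP-D3(BJ)/def2-SVP in the gas phase, in electronic energy, between the separate, relaxed molecules of the two sides.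

The basis set is the one thing that differs in the next single point. The calculation now returns a barrier of 7.4 kcal/mol at B3LYP-D3(BJ)/def2-TZVP//B3LYP-D3(BJ)/def2-SVP in the gas phase, in electronic energy, above the separated molecules. For the step as a whole there is a -41.7 kcal/mol reaction energy at B3LYP-D3(BJ)/def2-TZVP//B3LYP-D3(BJ)/def2-SVP in the gas phase, in electronic energy, between the separate, relaxed molecules of the two sides. Set against B3LYP-D3(BJ)/def2-SVP, B3LYP-D3(BJ)/def2-TZVP//B3LYP-D3(BJ)/def2-SVP raises the barrier, counted from the separated molecules, by 2.4 kcal/mol; both barriers are in electronic energy in the gas phase.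

A further single point has a basis set of its own. Its result for the saddle point is a barrier of 10.5 kcal/mol at B3LYP/6-31G(d)//B3LYP-D3(BJ)/def2-SVP in the gas phase, in electronic energy, above the separated molecules. Its result for the two sides is a -41.8 kcal/mol reaction energy at B3LYP/6-31G(d)//B3LYP-D3(BJ)/def2-SVP in the gas phase, in electronic energy, between the separate, relaxed molecules of the two sides. Set against B3LYP-D3(BJ)/def2-SVP, B3LYP/6-31G(d)//B3LYP-D3(BJ)/def2-SVP raises the barrier, counted from the separated molecules, by 5.5 kcal/mol; both barriers are in electronic energy in the gas phase.

Two further levels share one basis set and carry two other functionals. The calculation with the former yields a barrier of 6.4 kcal/mol at M06-2X/6-311+G(d,p)//B3LYP-D3(BJ)/def2-SVP in the gas phase, in electronic energy, above the separated molecules, and the step then comes with a -53.8 kcal/mol reaction energy at M06-2X/6-311+G(d,p)//B3LYP-D3(BJ)/def2-SVP in the gas phase, in electronic energy, between the separate, relaxed molecules of the two sides. Set against B3LYP-D3(BJ)/def2-SVP, M06-2X/6-311+G(d,p)//B3LYP-D3(BJ)/def2-SVP raises the barrier, counted from the separated molecules, by 1.4 kcal/mol; both barriers are in electronic energy in the gas phase. The latter returns a barrier of 7.9 kcal/mol at ωB97X-D/6-311+G(d,p)//B3LYP-D3(BJ)/def2-SVP in the gas phase, in electronic energy, above the separated molecules. The two sides are then separated by a -51.2 kcal/mol reaction energy at ωB97X-D/6-311+G(d,p)//B3LYP-D3(BJ)/def2-SVP in the gas phase, in electronic energy, between the separate, relaxed molecules of the two sides. Set against B3LYP-D3(BJ)/def2-SVP, ωB97X-D/6-311+G(d,p)//B3LYP-D3(BJ)/def2-SVP raises the barrier, counted from the separated molecules, by 2.9 kcal/mol; both barriers are in electronic energy in the gas phase.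

One level remains, with the basis set of the first single point and a functional of its own. Its saddle point stands at a barrier of 6.4 kcal/mol at ωB97M-V/def2-TZVP//B3LYP-D3(BJ)/def2-SVP in the gas phase, in electronic energy, above the separated molecules. The step as a whole comes to a -53.9 kcal/mol reaction energy at ωB97M-V/def2-TZVP//B3LYP-D3(BJ)/def2-SVP in the gas phase, in electronic energy, between the separate, relaxed molecules of the two sides. Set against B3LYP-D3(BJ)/def2-SVP, ωB97M-V/def2-TZVP//B3LYP-D3(BJ)/def2-SVP raises the barrier, counted from the separated molecules, by 1.4 kcal/mol; both barriers are in electronic energy in the gas phase.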